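Which bonds of this ring are gone when the molecule comes apart, and what stands on each side at the end?

Begin with the groups at the reacting atoms, and read them from the reaction as drawn: `CCOC(=O)c1ccc(-[c:9]2[n:8][s:6][c:3](=O)[o:2]2)o1>>CCOC(=O)c1ccc([C:9]#[N+:8][S-:6])o1.O=[C:3]=[O:2]`.

The step drawn here, read from left to right, is a loss of carbon dioxide from a 1,3,4-oxathiazol-2-one to a nitrile sulfide.

The reactant holds two five-membered rings, a furan and the oxathiazolone, and they are joined by one single bond. In the oxathiazolone ring, C9 carries the furan ring, bound through a furan carbon next to the furan oxygen. The other carbon next to that oxygen carries the ethyl ester group. C3 carries an exocyclic carbonyl oxygen and stands between S6 and O2, while C9 stands between N8 and O2. N8, S6 and O2 carry no substituent, and the reactant has no formal charge.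

The product side has two molecules. The first is the nitrile sulfide, an open chain of C9, N8 and S6 on the furan ring. Here C9-N8 is drawn as a triple bond, N8 has a formal positive charge, and S6, the end of the chain, has a formal negative charge. The second is carbon dioxide, built from C3, O2 and the carbonyl oxygen, with C3-O2 drawn as a double bond.

Two bonds break: C9-O2 and S6-C3. Both belong to the oxathiazolone ring, which opens at two places and divides into a piece of three ring atoms and a piece of two. No new bond joins atoms that were apart in the reactant.

The comparison is of electronic energies in the gas phase; both levels are run on one set of geometries, from B3LYP-D3(BJ)/def2-SVP; reaction energies are differences between the separate, relaxed molecules of the two sides.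

At B3LYP-D3(BJ)/def2-SVP this step's reaction energy is 13.0 kcal/mol; at ωB97M-V/def2-TZVP it is 22.0 kcal/mol; that is a shift of +9.0 kcal/mol.

Within the class, over 261 counted steps, the shift has a median of +7.5 kcal/mol, eight of ten from +6.1 kcal/mol to +9.0 kcal/mol; among those counted, this step lies at the upper end of that span.

For a further step in this class, the estimate of the reaction energy at ωB97M-V/def2-TZVP is the value at B3LYP-D3(BJ)/def2-SVP plus 7.5 kcal/mol, give or take 1.5 kcal/mol, as far as that span reaches from the median; it is the shift's spread that the margin measures: how near either level comes to the true value is another matter.

Worked on this step, 13.0 kcal/mol plus 7.5 kcal/mol makes 20.5 kcal/mol; the value computed at ωB97M-V/def2-TZVP is 22.0 kcal/mol, a gap of 1.5 kcal/mol, inside the margin.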